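`C/[CH:7]=[CH:9]/[CH2:8][O:1]/[CH:2]=[CH:5]\C1CC1>>C[C@H:7]([CH:9]=[CH2:8])[C@H:5](C1CC1)[CH:2]=[O:1]`

`CCC(=O)/[CH:5]=[CH:2]\[O:1][CH2:8]/[CH:9]=[CH:7]/C>>CCC(=O)[C@H:5]([C@@H:7](C)[CH:9]=[CH2:8])[CH:2]=[O:1]`

One class holds both reactions shown: taken from left to right as drawn, either one is a Claisen-type [3,3]-sigmatropic rearrangement of an allyl vinyl or allyl aryl ether, sulfide or amine.

One group is changed between the two structures: the cyclopropyl member carries a cyclopropyl group on C5, and the propanoyl member carries a propanoyl group there. On the left-hand side of each reaction stands an open-chain allyl vinyl ether: O1 links C2, on the vinyl part, to C8, on the allyl part. C2 is double-bonded to C5, and C9 is double-bonded to C7, which bears a methyl group. On the right-hand side stands an aldehyde that also carries a terminal alkene, and the ether link is gone. In both reactions C5-C7 forms and O1-C8 breaks. C2-O1 rises to a double bond, giving the aldehyde, and C8-C9 rises to a double bond, giving the terminal alkene. C5-C2 drops to a single bond, and C9-C7 drops to a single bond. The changed group sits on C5 itself, an atom whose bonds change, on both sides. On the left C5 is an alkene carbon bearing that group; on the right it is a saturated carbon bonded to the group, to the aldehyde carbon C2 and to C7. In the propanoyl member the atom bonded to C5 is the carbonyl carbon of the group; in the cyclopropyl member it is a ring carbon.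

Either member's reaction energy is a difference between the reactant and the product, each at its lowest located minimum: right-hand side less left-hand side; reaction energies are ranked with their signs, the more negative being the lower, and not ranked at 1.0 kcal/mol or less apart; reactants and products keep their gas-phase structures, and the solvent model is applied to these in a single-point calculation; the four reaction energies are electronic energies, computed at B3LYP-D3(BJ)/def2-SVP.

Taken in the gas phase, the reaction energy is -13.4 kcal/mol in the cyclopropyl member's case and -11.1 kcal/mol in the propanoyl member's: a difference of 2.3 kcal/mol, and the cyclopropyl member lies lower.

In a conductor-like polarizable continuum model of toluene, -13.8 kcal/mol is computed as the reaction energy of the cyclopropyl member, -10.6 kcal/mol as that of the propanoyl member; the cyclopropyl member's reaction energy is the lower of the two, by 3.2 kcal/mol.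

The propanoyl member's reaction energy less the cyclopropyl member's equals the energy of an exchange on paper, in which the propanoyl member's reaction runs forwards and the cyclopropyl member's backwards.

Between the gas phase and the conductor-like model of toluene the shifts in reaction energy are -0.4 kcal/mol for the cyclopropyl member, +0.5 kcal/mol for the propanoyl member; the difference was +2.3 kcal/mol and becomes +3.2 kcal/mol: a change of 0.9 kcal/mol.

The count for this class covers 1,477 pairs built from 1,515 reactions: a pair's difference changes by a median of 0.3 kcal/mol, against 0.6 kcal/mol for a reaction energy alone, both as sizes; in eight pairs out of ten the change is 0.6 kcal/mol or less; for the 1,083 pairs that can be ranked in the gas phase, the ranking in the conductor-like model of toluene is the same in 1,015, reversed in none and too close to call in 68; this pair was itself counted.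

In the case of one more pair from this class, the difference in the gas phase is kept as the estimate in the conductor-like model of toluene, with 0.6 kcal/mol either way covering eight cases out of ten; the ranking is kept in 1,015 of 1,083 ranked pairs; the 0.3 kcal/mol of a difference compares with 0.6 kcal/mol for a reaction energy on its own: at least double; whether the continuum model is right in itself, these counts do not say.

In this pair the difference changes by 0.9 kcal/mol, outside the rule's 0.6 kcal/mol; the ranking is the same both times: the cyclopropyl member lies lower in the gas phase and in the conductor-like model of toluene.

How often such an estimate holds was counted on some computed cases of the class; for further cases it may hold less often.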